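How far does the barrier of a step like this one depend on the way it is calculated, and what do I allow for on the next step of its kind?

Let us begin with the groups on and next to the reacting atoms, all of which can be read from the reaction as drawn: `C[B:6](C)[CH2:7]/[CH:3]=[CH:1]\c1cccc(Cl)c1>>C[B:6](C)[C@H:1](c1cccc(Cl)c1)[CH:3]=[CH2:7]`. The step drawn here, read from left to right, is a 1,3-borotropic shift of an allylboron compound.

The boron atom B6 carries two methyl groups, and these stay on it from one side of the arrow to the other. Its third substituent in the reactant is C7, a methylene carbon with two hydrogens. C7 is bonded to C3, and C3 is joined by a double bond to C1. C3 and C1 carry one hydrogen each. C1 also bears the aromatic ring, a benzene ring with a chlorine atom in the meta position relative to C1. The double bond is drawn with C7 and that ring cis to one another. Boron in this molecule has three carbon neighbours, and the drawing gives no atom a formal charge.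

Now look at what has to change, which all happens among B6, C7, C3 and C1. B6-C1 forms, a new bond between boron and the carbon that bears the ring. B6-C7 breaks, so boron parts from the methylene carbon. C7-C3 rises to a double bond, and C3-C1 drops to a single bond. The methyl groups and the aromatic ring take part in none of these changes.

In the product, C1 is a stereocentre, drawn with one configuration, and bears boron, the aromatic ring, C3 and a hydrogen. C7 is now the terminal methylene end of a vinyl group.

On geometries from B3LYP-D3(BJ)/def2-SVP throughout: electronic energies in the gas phase, with barriers from the reactant at its lowest located minimum. This step's barrier is 18.7 kcal/mol at B3LYP/def2-SVP and 17.2 kcal/mol at B3LYP-D3(BJ)/def2-SVP: it moves by -1.5 kcal/mol. Over 87 steps of the class, computed alike, that change has a median of -2.5 kcal/mol; its middle eight tenths run from -3.1 kcal/mol to -1.6 kcal/mol: this step lies over the upper end of that span. For a next step of this class computed alike: add the class's median to the barrier at B3LYP/def2-SVP and allow for 0.9 kcal/mol: in eight of ten or more of these steps the sum lay that near the barrier at B3LYP-D3(BJ)/def2-SVP. On this step itself 18.7 kcal/mol with the median added gives 16.2 kcal/mol, 1.0 kcal/mol from the 17.2 kcal/mol at B3LYP-D3(BJ)/def2-SVP: outside that allowance; without the median added the miss is 1.5 kcal/mol; this step is one of the 87 steps counted.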